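Which bonds have to be made and broken in `FC(F)(F)/[CH:6]=[CH:4]/COC/[CH:8]=[CH:1]/[CH:9]=[CH2:5]>>FC(F)(F)[C@@H:6]1[CH2:5][CH:9]=[CH:1][C@H:8]2COC[C@H:4]21`? As drawn, from left to right, this step is an intramolecular Diels-Alder reaction. Two bonds form: C5-C6 and C8-C4. C5-C9 drops to a single bond, C1-C8 drops to a single bond, and C6-C4 drops to a single bond. C9-C1, single in the reactant, rises to a double bond.

How is the reactant built? It is one open chain. From its trifluoromethyl end the chain runs through C6 and C4, joined by a double bond, then through a methylene group, an oxygen atom and a second methylene group, and on to C8. C8 is double-bonded to C1, C1 is singly bonded to C9, and C9 is double-bonded to C5, the methylene end of the chain. The four carbons C8, C1, C9 and C5 make up the diene, and the double bond between C6 and C4 is its partner in the same molecule.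

What sits at the reacting atoms? C6 bears the trifluoromethyl group and one hydrogen. C4 bears one hydrogen and the methylene group that leads to the oxygen. C8 bears one hydrogen and the other methylene group. C5 bears two hydrogens. The three-atom link of methylene, oxygen and methylene joins C4 to C8.

What is new in the product? A six-membered carbon ring now runs through C6, C5, C9, C1, C8 and C4, and a five-membered ring holding the oxygen shares the C8-C4 bond with it. C6, C4 and C8 are now stereocentres, as drawn, and C5 is a ring methylene group.

On geometries from B3LYP-D3(BJ)/def2-SVP throughout: electronic energies in the gas phase, with barriers from the reactant at its lowest located minimum. At B3LYP-D3(BJ)/def2-SVP this step's barrier is 20.7 kcal/mol, at ωB97M-V/def2-TZVP 25.8 kcal/mol: a move by +5.1 kcal/mol. The 329 steps of its class computed alike show +5.0 kcal/mol in the median for that change, eight of ten between +4.1 kcal/mol and +6.1 kcal/mol: this step lies inside that span. A next step of this class computed alike: its barrier at B3LYP-D3(BJ)/def2-SVP plus the class's median, give or take 1.1 kcal/mol, is what to expect at ωB97M-V/def2-TZVP: it held in eight of ten or more of these steps. Held against this step: the sum, 25.7 kcal/mol, lies 0.1 kcal/mol from the barrier at ωB97M-V/def2-TZVP, 25.8 kcal/mol: inside the allowance.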